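Which bonds change in `C1CC1[N+:2](=[CH2:5])[O-:3].NC(=O)[CH:9]=[CH2:4]>>NC(=O)[C@H:9]1[CH2:5][N:2](C2CC2)[O:3][CH2:4]1`, and what barrier does this step have? The step drawn here, read from left to right, is a 1,3-dipolar cycloaddition of a nitrone to an alkene. Two bonds have to be made, C5-C9 and O3-C4, and none has to be broken, while C5-N2 and C9-C4 each drop to a single bond. In the nitrone, C5 is a methylene end doubly bonded to N2; N2 carries the formal positive charge and a cyclopropyl group, and O3 carries the formal negative charge. In the alkene, C4 is the terminal methylene carbon and C9 bears one hydrogen and the carbamoyl group. In the product, a saturated five-membered ring, N2 and O3 are neighbours without formal charges, and C9, a stereocentre carrying the carbamoyl group, stands between C4 and C5. The transition state is exo, with the amide carbonyl group s-trans to the C9-C4 double bond, and its five reacting atoms form a ring. As its zero a barrier has the separated molecules; no structure was relaxed in a solvent model: each such model acts on the gas-phase geometries as they are; every barrier here is an electronic energy at B3LYP-D3(BJ)/def2-SVP. For this step the calculation gives a barrier of 6.4 kcal/mol in the gas phase and of 8.0 kcal/mol in a conductor-like polarizable continuum model of toluene, and the shift is +1.6 kcal/mol. Looking at all 489 counted steps of this class, eight of ten shifts lie from +0.9 kcal/mol to +2.4 kcal/mol, around a median of +1.6 kcal/mol; this step, itself counted, lies within that span. Turning to a further step of this class, the barrier in the conductor-like model of toluene is estimated as the one in the gas phase plus 1.6 kcal/mol; the margin on that is 0.8 kcal/mol, the farthest that the span runs from its median; such a margin leaves the continuum model's own error aside. Put to this step, the rule gives 6.4 kcal/mol plus 1.6 kcal/mol, or 8.0 kcal/mol: to the tenth the barrier computed in the conductor-like model of toluene; the barrier in the gas phase, left as it is, lies 1.6 kcal/mol from the value computed in the conductor-like model of toluene.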